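Look at `C[CH2:3][OH:1].Fc1cccc([N:8]=[CH2:4])c1>>C[CH:3]=[O:1].Fc1cccc([NH:8][CH3:4])c1`: H3-C4 and H1-N8 have to be made, and H3-C3 and O1-H1 have to be broken. The step drawn here, read from left to right, is an uncatalysed transfer of two hydrogens from an alcohol to an imine. What are the molecules? On the reactant side you have ethanol, `C[CH2:3][OH:1]`, and the imine `[CH2:4]=[N:8]c1cccc(F)c1`; on the product side you have acetaldehyde, `C[CH:3]=[O:1]`, and the amine `[CH3:4][NH:8]c1cccc(F)c1`. Where do the two hydrogens start? C3 carries a methyl group, O1, H3 and one further hydrogen, and O1 carries H1. Across the step, H3 passes from C3 to C4, and H1 passes from O1 to N8. C3-O1 rises to a double bond. On the product side, C3 bears its methyl group and one hydrogen, and O1 bears no hydrogen. And what receives them? In the imine, C4 is a methylene end, double-bonded to N8, and N8 sits on a benzene ring whose fluorine stands meta to the ring carbon bearing N8. C4-N8 drops to a single bond. You now have C4 as a methyl group on N8, with H3 as its third hydrogen, and N8 has three partners: C4, the former H1 and that ring carbon.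

Electronic energies in the gas phase are used throughout; reaction energies are differences between the separate, relaxed molecules of the two sides; the two levels differ in how the energy is computed, not in the structures: the geometries are those of B3LYP-D3(BJ)/def2-SVP. The reaction energy of this step is -15.6 kcal/mol at B3LYP-D3(BJ)/def2-SVP, -13.1 kcal/mol at B3LYP-D3(BJ)/def2-TZVP, a shift of +2.5 kcal/mol. For this class (168 counted steps), the shift has its median at +2.1 kcal/mol; +1.2 kcal/mol to +3.2 kcal/mol holds eight of ten; among those counted, this step lies inside that span. On a further step of the class, its reaction energy at B3LYP-D3(BJ)/def2-SVP plus 2.1 kcal/mol stands for the one at B3LYP-D3(BJ)/def2-TZVP; 1.1 kcal/mol is the margin, as far as that span reaches from the median; what the margin covers is the shift's spread among the counted steps, not the error of either level. On this step: -15.6 kcal/mol plus 2.1 kcal/mol gives -13.5 kcal/mol; at B3LYP-D3(BJ)/def2-TZVP the calculation gives -13.1 kcal/mol; the difference, 0.4 kcal/mol, is inside the margin.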